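Put your finger on the far end of `CO[c:3]1ccc[cH:6][c:4]1-[n:8]1[c:1]2c(c[n:7]1)c1c(c3cc[cH:5]n32)C(=O)NC1=O`, compound P, on the five-membered imide ring with its pair of carbonyl groups. Walk inward across the fused rings and you meet a five-membered ring holding N7 and N8; from N8 a single bond runs out to C4 of a benzene ring carrying a methoxy group. Now take `C[O:16][c:17]1ccc[cH:11][c:15]1-[c:9]1[n:10]2c(n[n:13]1)c1c(sc3c(Br)cccc31)c(N1CCCCC1)[n:14]2`, compound Q, and start at the bromine on its outer benzene ring. Cross the five-membered ring with the sulfur and you reach a six-membered ring that holds N14 and N10, with a piperidine ring hanging from one of its carbons. N10 leads into a five-membered ring with N13 and C9, and from C9 a single bond runs out to C15 of another benzene ring with a methoxy group.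

What does each of these bonds do? The step, each time, is the passage of two joined aromatic rings through one plane. What is alike at the two axes? Each joins a benzene ring, its methoxy group beside the bond, to a five-membered ring fused into the rest of the molecule. What differs? The axis of compound P ends on a ring nitrogen, that of compound Q on a ring carbon. The origin of the structures and energies is OrbMol v2, which is a neural network potential.

Take compound P first. Next to the axis of compound P, C1 belongs to a fused ring, N7 is bare, C3 bears a methoxy group and C6 bears a hydrogen. In the flat form of compound P C1 lines up with C6, and N7 with C3. The twist of one ring against the other of compound P is about 60° in the first minimum, 24° at the transition state and about 60° in the second minimum. At the saddle point, where C1 of compound P meets C6, H5···H6 is down to 1.73 Å. Gas-phase electronic energy is meant, measured from the starting form. The calculation gives you a 25.3 kcal/mol barrier for compound P. A single starting conformer stands behind each barrier. The end minus the start of compound P is 0.0 kcal/mol, too little to call one the lower.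

Turn now to compound Q. Of the four atoms beside the axis of compound Q, C17 bears a methoxy group, C11 bears a hydrogen, N10 belongs to a fused ring and N13 is bare. In the flat form of compound Q C17 lines up with N13, and C11 with N10. The angle between the two ring planes of compound Q reads 0° in the transition state, against about 55° in the first minimum and about 55° in the second minimum. The torsion angle C17-C15-C9-N10 of compound Q measures 180° at the saddle. Where C17 of compound Q passes N13, O16···N13 closes to 2.63 Å at the saddle point. Where C11 of compound Q passes N10, H11···N14 closes to 2.15 Å at the saddle point. At the transition state the angle C11-C15-C9 of compound Q comes to 121°; it is 120° in the first minimum and 120° in the second minimum. C15-C9 of compound Q stays at 1.47 Å throughout. Here the calculation gives you a saddle point 3.0 kcal/mol above the start for compound Q. The end of compound Q lies at 0.0 kcal/mol against the start, which counts as level. Each molecule has one computed saddle point here, and others may exist. And what lies behind these energies? The potential was trained to match ωB97M-V with def2-TZVPD. Now set the two molecules side by side. From compound Q to compound P the barrier goes up by 22.3 kcal/mol. Look back over the walks you took: the imide ring in one, the piperidine ring and the bromine in the other. The molecules differ in more than the groups beside the axis.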